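`O=c1o[cH:6][c:3](C(F)(F)F)[cH:7][cH:9]1.C1CC1[C:2]#[CH:1]>>O=C1O[C@@H:6]2[C:3](C(F)(F)F)=[CH:7][C@H:9]1[C:2](C1CC1)=[CH:1]2`

`O=c1o[cH:6][c:3](C(F)(F)F)[cH:7][cH:9]1.CC(C)(C)[C:2]#[CH:1]>>CC(C)(C)[C:2]1=[CH:1][C@H:6]2OC(=O)[C@@H:9]1[CH:7]=[C:3]2C(F)(F)F`

The two reactions drawn here belong to one class: read from left to right, each is a Diels-Alder reaction of a 2-pyrone with an alkyne.

The pyrone is common to the cyclopropyl member and the tert-butyl member. It is a six-membered ring of one oxygen and five carbons, and its atoms run from the ring oxygen through C6, C3, C7 and C9 to the carbonyl carbon. A trifluoromethyl group stands on C3. The partner in each reaction is a terminal alkyne, with a hydrogen on C1 and a substituent on C2. In both reactions two bonds form, C9-C2 and C6-C1, and the drawings show no bond breaking. The pyrone bonds C3-C6 and C9-C7 each drop to a single bond, C7-C3 rises to a double bond, and the triple bond C2-C1 becomes a double bond. The one group that is changed is the substituent on C2, itself an atom that gains a bond. The cyclopropyl member carries a three-membered carbon ring there, attached through one of its ring carbons; the tert-butyl member carries a quaternary carbon bearing three methyl groups. Each product is a bridged bicyclic lactone. Its bridgeheads, C6 and C9, are joined by three links of two atoms each: C3 and C7, C1 and C2, and the ring oxygen with the carbonyl carbon.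

Both media use one set of geometries, optimised in the gas phase; for either member a barrier is the height above the separated molecules; gaps of 1.0 kcal/mol or less are left uncalled; the barriers are given in electronic energy, all of them at B3LYP-D3(BJ)/def2-SVP. In the gas phase the barrier is 15.8 kcal/mol for the cyclopropyl member and 17.1 kcal/mol for the tert-butyl member; the cyclopropyl member's is the lower by 1.3 kcal/mol. The barriers in a conductor-like polarizable continuum model of toluene are 16.3 kcal/mol for the cyclopropyl member and 17.5 kcal/mol for the tert-butyl member, a gap of 1.2 kcal/mol with the cyclopropyl member as the lower. The change from the gas phase to the conductor-like model of toluene moves the cyclopropyl member's barrier by +0.5 kcal/mol and the tert-butyl member's by +0.4 kcal/mol; with its sign, as the tert-butyl member's barrier less the cyclopropyl member's, the gap reads +1.3 kcal/mol and then +1.2 kcal/mol: a move of 0.1 kcal/mol. Across 533 counted pairs of 315 reactions in this class, the sizes of the moves have these medians: 0.7 kcal/mol for a barrier, 0.2 kcal/mol for a gap; for eight of ten gaps the move is 0.5 kcal/mol or less; of the 344 pairs whose gap is called in the gas phase, the order in the conductor-like model of toluene is the same in 320, the reverse in none and too close to call in 24; the count takes in this pair too. Turning to a further pair of the class, carry the gap over from the gas phase to the conductor-like model of toluene unchanged and allow 0.5 kcal/mol, which covers eight cases of ten; a single barrier is another matter: its median move, 0.7 kcal/mol, is at least twice the gap's, 0.2 kcal/mol; these numbers leave aside how near the continuum model comes to the truth. The gap of this pair moves by 0.1 kcal/mol, which lies within the 0.5 kcal/mol that covers eight cases of ten; the cyclopropyl member has the lower barrier in the gas phase and in the conductor-like model of toluene alike: the order holds.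

How often such an estimate holds was counted on some computed cases of the class; for further cases it may hold less often.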